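`C[C:7](=[O:5])[C:8](C)=[C:9]=N`

Let us start with the ring in which everything changes: at the saddle point the reacting atoms O5, C7, C8 and C9 form a ring of four atoms. We draw the open chain `C[C:7](=[O:5])[C:8](C)=[C:9]=N` on the left of the board. O5 is the oxygen of the acetyl group and is doubly bonded to C7. C7 carries a methyl group and is singly bonded to C8. C8 carries the other methyl group and is doubly bonded to C9, and C9 is in turn doubly bonded to the terminal nitrogen.

On the right we draw `[H]/N=[C:9]1/[O:5][C:7](C)=[C:8]1C`. Here C9-O5 forms, so the chain closes on itself. C7-O5 drops to a single bond, C7-C8 rises to a double bond, and C8-C9 drops to a single bond. The nitrogen keeps its double bond to C9 and stays outside the ring. In all, one new bond appears and three existing bonds change their order, in one step.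

Now we need an energy scale, and we fix the convention once: barriers are counted from the minimum at the reactant end of the path; unless something else is named they are given in electronic energy, in the gas phase, at B3LYP-D3(BJ)/def2-SVP. That is also where the saddle point and the minima on both sides were optimised; the other levels are single points on those structures.

What do we want to know? How high is the climb to this closure? How does the number read when the functional and the basis set are exchanged? And what does the closed form cost against the open chain?

For the climb, the calculation tells us that with the saddle point and the minima on both sides kept as optimised at B3LYP-D3(BJ)/def2-SVP, the barrier in electronic energy above the minimum at the reactant end of the path in the gas phase comes to 29.7 kcal/mol at M06-2X/def2-TZVP, 27.3 kcal/mol at ωB97M-V/def2-TZVP and 27.3 kcal/mol at B3LYP-D3(BJ)/def2-SVP.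

Next we turn to the two ends of the path. At the geometry's own level the calculation gives a reaction energy of 15.2 kcal/mol in electronic energy between the minima at the two ends of the path at B3LYP-D3(BJ)/def2-SVP in the gas phase. The next functional gives a reaction energy of 12.0 kcal/mol in electronic energy between the minima at the two ends of the path at M06-2X/def2-TZVP//B3LYP-D3(BJ)/def2-SVP in the gas phase. The remaining one gives a reaction energy of 11.3 kcal/mol in electronic energy between the minima at the two ends of the path at ωB97M-V/def2-TZVP//B3LYP-D3(BJ)/def2-SVP in the gas phase.

Finally we set the barriers against the starting level, in the same order. For the closure, going from B3LYP-D3(BJ)/def2-SVP to M06-2X/def2-TZVP//B3LYP-D3(BJ)/def2-SVP, in electronic energy in the gas phase, raises the barrier, counted from the minimum at the reactant end of the path, by 2.4 kcal/mol. For the other functional, going from B3LYP-D3(BJ)/def2-SVP to ωB97M-V/def2-TZVP//B3LYP-D3(BJ)/def2-SVP, in electronic energy in the gas phase, moves the barrier, counted from the minimum at the reactant end of the path, by 0.0 kcal/mol, which counts as about the same.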